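Question: for the step `c1c[n:1]([CH3:6])[n:4]n1>>c1c[n:1][n:4]([CH3:6])n1`, in which the methyl group of `Cn1ccnn1` moves to the neighbouring ring nitrogen to give `Cn1nccn1`, how high is the barrier, how long are the two changing bonds at the saddle point, and where on the path does that saddle point lie?

The forecaster thought at once of a shift of a methyl group between two ring nitrogens that are directly bonded to each other. As drawn, the five-membered ring stays closed on both sides of the arrow. The bond C6-N1 breaks and the bond C6-N4 forms, and nothing else in the drawn structures changes.

The forecaster reasoned that the methyl carbon would have to pass through a bridging arrangement over the nitrogen-nitrogen bond, roughly equidistant from both nitrogens. It pictured the three hydrogens of the methyl group flattening toward a planar, cation-like carbon on the way. The forecaster argued that the lone pairs of the two nitrogens would be aimed away from each other, so that neither could donate well toward the bridging carbon. The forecaster also thought that the ring's electron sextet would be disturbed while the methyl group was in transit. A shift of this kind was therefore expected to be intrinsically costly, and the barrier was expected to be very high.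

On the position of the saddle point, the forecaster judged that the two isomers should lie close in energy, with the product expected to be somewhat the more stable. The forecaster concluded that the transition state should be central. For the distances, the forecaster reasoned that a carbon bridging a short nitrogen-nitrogen bond would keep both changing bonds strongly stretched. It guessed that the breaking bond would be the shorter of the two and the forming bond the longer.

Now the calculation, beginning with the geometry. In the reactant minimum the methyl group is attached through C6-N1 measuring 1.45 Å at the reactant end of the path. The optimised saddle point has C6-N1 measuring 1.92 Å at the transition state. For this breaking bond, the forecast of 1.95 Å for C6-N1 is 0.03 Å longer than the calculated value and counts as a hit. The other contact of the methyl carbon appears in the same structure as C6-N4 measuring 1.91 Å. The forecast of 2.05 Å for C6-N4 is 0.14 Å longer than the calculated value and counts as a hit. When the shift is complete, the methyl group is attached through C6-N4 measuring 1.45 Å at the product end of the path. That the stationary point is a true saddle point is seen from a single imaginary frequency of 708i cm-1.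

The next question is how far each bond has come, and for that a convention is needed: bond orders are Wiberg bond orders in the IAO basis and charges are IAO charges, at B3LYP-D3(BJ)/def2-SVP. The saddle point shows C6-N4 with a bond order of 0.42 at the transition state and C6-N1 with a bond order of 0.43. Set against the whole change of each bond, C6-N4 stands at 43% of its change in bond order, and C6-N1 stands at 57% of its change in bond order. As an overall figure, on average the two forming and breaking bonds stand at 50% of their change in bond order. The calculation also yields a synchronicity of 0.86 at the transition state, and the path runs in one stage. Regarding the place of the saddle point on the path, the blind forecast that the transition state would be central holds: the saddle point is central.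

The charges can be followed atom by atom. The departure site N1 carries a charge of 0.04 e on N1 at the reactant end of the path and then a charge of -0.16 e on N1 at the transition state. The arrival site N4 carries a charge of -0.12 e on N4 at the reactant end of the path and then a charge of -0.05 e on N4 at the transition state. The migrating carbon carries a charge of -0.28 e on C6 at the reactant end of the path and then a charge of -0.21 e on C6 at the transition state.

Last come the energies, with this convention: barriers are counted from the minimum at the reactant end of the path; unless something else is named they are given in electronic energy, in the gas phase, at ωB97M-V/def2-TZVP//B3LYP-D3(BJ)/def2-SVP. Between the two isomers the computed path has a reaction energy in electronic energy between the minima at the two ends of the path at ωB97M-V/def2-TZVP//B3LYP-D3(BJ)/def2-SVP in the gas phase that comes to -5.4 kcal/mol. Reaching the bridged saddle point means crossing a barrier in electronic energy above the minimum at the reactant end of the path at ωB97M-V/def2-TZVP//B3LYP-D3(BJ)/def2-SVP in the gas phase that comes to 64.9 kcal/mol. On this height, the blind forecast of 60.0 kcal/mol for the barrier in electronic energy above the minimum at the reactant end of the path at ωB97M-V/def2-TZVP//B3LYP-D3(BJ)/def2-SVP in the gas phase lies 4.9 kcal/mol under the calculated value.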